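`C[C:9]1=[C:1](c2ccco2)[C:10](=[O:3])[C:6](=[O:7])[O:4]1`

A methyl group sits on C9 and a furyl group, bound through the furan carbon next to its oxygen, sits on C1, in the reaction as drawn: `C[C:9]1=[C:1](c2ccco2)[C:10](=[O:3])[C:6](=[O:7])[O:4]1>>C[C:9]([C:1](c1ccco1)=[C:10]=[O:3])=[O:4].[C-:6]#[O+:7]`. The step drawn here, read from left to right, is a loss of carbon monoxide from a furan-2,3-dione to an alpha-oxoketene.

What is the molecule on the left? It is a five-membered ring of four carbons and one oxygen. O4 is bound to C9 and to C6, C9 carries a double bond to C1, and C1 is bound to C10. C10 bears the carbonyl oxygen O3 and is bound to C6, which bears the carbonyl oxygen O7.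

What stands on the right? Two separate molecules do. `C[C:9](=[O:4])[C:1](=[C:10]=[O:3])c1ccco1` is an open chain in which C9 carries a double bond to O4 and a single bond to C1, while C1, C10 and O3 form the ketene unit. `[C-:6]#[O+:7]` is carbon monoxide, made up of C6 and O7, with a negative formal charge on C6 and a positive one on O7.

Which bonds are gone? O4-C6 and C6-C10 break, the two bonds that hold C6 in the ring.

Which bonds are new? No two atoms are joined on the right that stood apart on the left. O4-C9 rises to a double bond, C10-C1 rises to a double bond, and C1-C9 drops to a single bond. C6-O7, drawn double on the left, is drawn triple on the right.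

Electronic energies in the gas phase are used throughout; by reaction energy is meant the difference between the separate, relaxed molecules of the two sides; the two levels differ in how the energy is computed, not in the structures: the geometries are those of B3LYP-D3(BJ)/def2-SVP.

For this step the calculation gives a reaction energy of 23.4 kcal/mol at B3LYP/def2-SVP and of 26.4 kcal/mol at B3LYP-D3(BJ)/def2-SVP; that is a shift of +3.0 kcal/mol.

In this class, with 350 steps counted, the median shift is +3.0 kcal/mol and eight of ten fall between +2.6 kcal/mol and +3.2 kcal/mol; this step is among those counted and lies inside that span.

Given a further step of the class, the class's rule gives that step's reaction energy at B3LYP-D3(BJ)/def2-SVP as the one at B3LYP/def2-SVP plus 3.0 kcal/mol, with a margin of 0.4 kcal/mol, that span's farthest reach from its median; the margin is on the shift between the two levels alone, not on how accurate either level is.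

On this step 23.4 kcal/mol plus 3.0 kcal/mol gives 26.4 kcal/mol, which is the value computed at B3LYP-D3(BJ)/def2-SVP to the tenth. For steps of this kind the more reliable ωB97M-V/def2-TZVP puts the reaction energy about 8 kcal/mol lower than B3LYP-D3(BJ)/def2-SVP does, which would make it about +18 kcal/mol for this step.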